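Student: What comes apart in this tetrazole, and what is left behind?

Tutor: Take the groups first. Two substituents sit on the reacting atoms of `COC(=O)[c:6]1[n:2][n:3][n:8](-c2ccc(OC)cc2)[n:1]1>>COC(=O)[C:6]#[N+:1][N-:8]c1ccc(OC)cc1.[N:2]#[N:3]`: a methyl ester group on C6, attached through its carbonyl carbon, and a methoxyphenyl group on N8, attached through an aryl carbon, with the methoxy group para to that carbon. The step drawn here, read from left to right, is a loss of dinitrogen from a 2-substituted tetrazole to a nitrile imine.

The reactant is a five-membered ring of one carbon and four nitrogens, linked in the order C6, N2, N3, N8, N1 and back to C6. Two ring bonds break: C6-N2 and N8-N3. These two bonds share no atom. N2 and N3 leave as `[N:2]#[N:3]`, drawn with a triple bond between them. C6, N1 and N8 make up the open chain of `COC(=O)[C:6]#[N+:1][N-:8]c1ccc(OC)cc1`, where C6 is drawn with a triple bond to N1. N1 carries a formal positive charge and N8 a formal negative charge, and these two charges cancel in a neutral molecule. C6 has three neighbours in the reactant, the carbonyl carbon, N1 and N2, and two in the product, the carbonyl carbon and N1. N8 has three neighbours in the reactant, N3, N1 and the aryl carbon, and two in the product, N1 and the aryl carbon.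

The zero of every barrier is the reactant at its lowest located minimum; no structure was relaxed in a solvent model: each such model acts on the gas-phase geometries as they are; the level is B3LYP-D3(BJ)/def2-SVP throughout, and the kind of energy is electronic. The barrier of this step is 36.4 kcal/mol in the gas phase, 39.7 kcal/mol in a conductor-like polarizable continuum model of acetonitrile, a shift of +3.3 kcal/mol with the change of medium. In the class as counted, 274 steps, a median shift of +3.0 kcal/mol is found, and a span of +1.0 kcal/mol to +3.6 kcal/mol for eight of ten; this step is one of the counted; it lies within that span. For a further step that belongs to this class, the barrier in the conductor-like model of acetonitrile is estimated as the one in the gas phase plus 3.0 kcal/mol, plus or minus 2.0 kcal/mol (so far does the span reach from its median); what the margin covers is the shift's spread among the counted steps, not a model's error; with 2.0 kcal/mol of margin on 3.0 kcal/mol, eight cases of ten share the sign of the shift, while its size runs from +1.0 kcal/mol to +3.6 kcal/mol. Worked through for this step, 36.4 kcal/mol plus 3.0 kcal/mol equals 39.4 kcal/mol, while the conductor-like model of acetonitrile gives 39.7 kcal/mol, a distance of 0.3 kcal/mol, inside the margin; with nothing added the gap would be 3.3 kcal/mol.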